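How high is the barrier of this step, when I keep meeting several different numbers for the same saddle point?

Let us begin with the drawing: `C[Si](C)(C)[N:6]=[N+:9]=[N-:5].COC(=O)C[C:3]#[CH:2]>>COC(=O)C[c:3]1[n:6]([Si](C)(C)C)[n:9][n:5][cH:2]1`. A trimethylsilyl group sits on N6, the azide nitrogen that bonds to C3. C3 is the internal alkyne carbon, and it carries a methylene group that links it to the methyl ester. C2 is the terminal alkyne carbon and bears a hydrogen. N5 is the far end of the azide, and it bonds to C2. Two bonds form, N6-C3 and N5-C2. The product holds a five-membered ring of three nitrogens and two carbons.

The step drawn here, read from left to right, is a 1,3-dipolar cycloaddition of an azide to an alkyne.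

What would one guess from these structures alone? The forecaster reasoned that the methylene separates the ester from the triple bond, so the pull on the alkyne should be mild. It judged the match between the two partners to be ordinary. The barrier should then lie in the usual range for an unactivated azide and alkyne. The forecaster expected the silyl group beside the methylene group to push it up slightly. For the overall energy, the forecaster reasoned that two pi bonds are traded for two sigma bonds in a ring that gains stabilisation. The reaction should then be strongly downhill. The forecaster expected the neighbouring silyl and methylene groups to trim that release a little.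

Now for the numbers, and first the convention: unless something else is named, barriers are counted from the separated molecules and given in electronic energy, in the gas phase, at ωB97M-V/def2-TZVP//B3LYP-D3(BJ)/def2-SVP. The calculation gives the step a 19.8 kcal/mol barrier above the separated molecules, in electronic energy at ωB97M-V/def2-TZVP//B3LYP-D3(BJ)/def2-SVP in the gas phase. About the height of the climb, the blind forecast of 26.5 kcal/mol for the barrier in electronic energy above the separated molecules at ωB97M-V/def2-TZVP//B3LYP-D3(BJ)/def2-SVP in the gas phase came out 6.7 kcal/mol too high.

That is the bare electronic energy, so let us go through the other kinds in turn. Zero-point energy is the vibrational energy that a molecule keeps even at absolute zero. With this term included, the step faces a 21.2 kcal/mol barrier above the separated molecules, in electronic energy with zero-point energy at ωB97M-V/def2-TZVP//B3LYP-D3(BJ)/def2-SVP in the gas phase. Enthalpy gives a 20.5 kcal/mol barrier above the separated molecules, in enthalpy at ωB97M-V/def2-TZVP//B3LYP-D3(BJ)/def2-SVP in the gas phase. Free energy brings a 35.3 kcal/mol barrier above the separated molecules, in free energy (harmonic, 1 atm) at ωB97M-V/def2-TZVP//B3LYP-D3(BJ)/def2-SVP in the gas phase. A different treatment of the low modes yields a 35.7 kcal/mol barrier above the separated molecules, in free energy (low modes after Grimme, 1 atm) at ωB97M-V/def2-TZVP//B3LYP-D3(BJ)/def2-SVP in the gas phase. The other standard state gives a 33.4 kcal/mol barrier above the separated molecules, in free energy (harmonic, 1 M) at ωB97M-V/def2-TZVP//B3LYP-D3(BJ)/def2-SVP in the gas phase. With both choices in place, the step has a 33.8 kcal/mol barrier above the separated molecules, in free energy (low modes after Grimme, 1 M) at ωB97M-V/def2-TZVP//B3LYP-D3(BJ)/def2-SVP in the gas phase.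

Now keep the geometries and vary the level: the barrier in electronic energy above the separated molecules in the gas phase, always with the saddle point and the minima on both sides as optimised at B3LYP-D3(BJ)/def2-SVP, comes to 12.6 kcal/mol at B3LYP-D3(BJ)/def2-SVP, 20.7 kcal/mol at B3LYP/6-31G(d), 22.7 kcal/mol at M06-2X/def2-TZVP, 19.5 kcal/mol at ωB97X-D/6-311+G(d,p) and 19.8 kcal/mol at ωB97M-V/def2-TZVP. Each of the other levels can also be set against the one that supplied the geometries. Going from B3LYP-D3(BJ)/def2-SVP to B3LYP/6-31G(d)//B3LYP-D3(BJ)/def2-SVP, in electronic energy in the gas phase, raises the barrier, counted from the separated molecules, by 8.1 kcal/mol. Likewise, going from B3LYP-D3(BJ)/def2-SVP to M06-2X/def2-TZVP//B3LYP-D3(BJ)/def2-SVP, in electronic energy in the gas phase, raises the barrier, counted from the separated molecules, by 10.1 kcal/mol. In the same way, going from B3LYP-D3(BJ)/def2-SVP to ωB97X-D/6-311+G(d,p)//B3LYP-D3(BJ)/def2-SVP, in electronic energy in the gas phase, raises the barrier, counted from the separated molecules, by 6.9 kcal/mol.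

Solvent comes last. At B3LYP-D3(BJ)/def2-SVP, in electronic energy, a conductor-like polarizable continuum model of acetonitrile in place of the gas phase raises the barrier, counted from the separated molecules, by 3.9 kcal/mol. Next, at B3LYP-D3(BJ)/def2-SVP, in electronic energy, the SMD (solvation model based on density) continuum model of acetonitrile in place of the gas phase raises the barrier, counted from the separated molecules, by 2.7 kcal/mol. Finally, at B3LYP-D3(BJ)/def2-SVP, in electronic energy, a conductor-like polarizable continuum model of toluene in place of the gas phase raises the barrier, counted from the separated molecules, by 2.2 kcal/mol.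

Where does the step lead? The path ends with a reaction energy that comes to -61.4 kcal/mol between the minima at the two ends of the path, in electronic energy at ωB97M-V/def2-TZVP//B3LYP-D3(BJ)/def2-SVP in the gas phase. The separated molecules show a reaction energy that comes to -69.5 kcal/mol between the separate, relaxed molecules of the two sides, in electronic energy at ωB97M-V/def2-TZVP//B3LYP-D3(BJ)/def2-SVP in the gas phase. The blind forecast of -59.0 kcal/mol for the reaction energy in electronic energy between the separate, relaxed molecules of the two sides at ωB97M-V/def2-TZVP//B3LYP-D3(BJ)/def2-SVP in the gas phase came out 10.5 kcal/mol too high.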